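`c1ccc([N+:3](=[CH2:9])[O-:6])cc1.NC(=O)[CH:2]=[CH2:7]>>NC(=O)[C@@H:2]1[CH2:9][N:3](c2ccccc2)[O:6][CH2:7]1`

`CC[N+:3](=[CH2:9])[O-:6].NC(=O)[CH:2]=[CH2:7]>>CC[N:3]1[CH2:9][C@@H:2](C(N)=O)[CH2:7][O:6]1`

Taken from left to right as drawn, the one reaction is a 1,3-dipolar cycloaddition of a nitrone to an alkene and so is the other.

Both the phenyl member and the ethyl member have the same alkene on the left-hand side: C2 carries the carbamoyl group and is double-bonded to the methylene carbon C7. The other molecule on the left-hand side of each member is a nitrone, in which the methylene carbon C9 is double-bonded to N3; N3 has a formal positive charge and is bonded to O6, which has a formal negative charge. The right-hand side of each member is one molecule, with a ring of five atoms in the sequence N3, C9, C2, C7, O6 and no formal charge on any atom. That ring contains two bonds absent from the left-hand side: C9-C2 forms between the nitrone's carbon and the alkene carbon bearing the carbamoyl group, and O6-C7 forms between the nitrone's oxygen and the alkene's methylene carbon. C9-N3 drops to a single bond, and C2-C7 drops to a single bond. The one group that differs is the substituent on N3: a phenyl ring in the phenyl member, an ethyl group in the ethyl member. On both sides of each reaction it is bonded directly to N3, an atom whose bond to C9 changes, with N3 between it and the atoms C9 and O6.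

Both reaction energies are defined alike: the difference between the separate, relaxed molecules of the two sides, with the left-hand side subtracted; lower means further towards the negative; at 1.0 kcal/mol or less apart, two reaction energies are too close to call; the four numbers rest on the structures optimised at B3LYP-D3(BJ)/def2-SVP, on which the harmonic frequencies are computed at the same level; only the kind of energy changes; level and medium stay B3LYP-D3(BJ)/def2-SVP and the gas phase; the conditions behind a free energy are an ideal gas at 1 atm for each molecule, and 298.15 K; two molecules end as one in both reactions: translation and rotation are given up for vibration, a loss of entropy that the free energy counts and the electronic energy does not.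

In electronic energy the phenyl member shows a reaction energy of -36.9 kcal/mol, the ethyl member one of -31.5 kcal/mol: the phenyl member is lower in reaction energy by 5.4 kcal/mol.

In free energy the reaction energy of the phenyl member is -19.0 kcal/mol and that of the ethyl member -13.4 kcal/mol: a difference of 5.6 kcal/mol, and the phenyl member lies lower.

The difference, the ethyl member's reaction energy less the phenyl member's, is what a formal exchange would cost or give: the ethyl member's reaction forwards together with the phenyl member's backwards.

The shifts from electronic energy to free energy are +17.9 kcal/mol (the phenyl member) and +18.1 kcal/mol (the ethyl member); the difference was +5.4 kcal/mol and becomes +5.6 kcal/mol: a change of 0.2 kcal/mol.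

For this class the count runs over 286 pairs, which draw on 353 reactions: the median shift of a reaction energy is 17.5 kcal/mol in size, the median change of a difference 0.5 kcal/mol; eight in ten differences change by 1.0 kcal/mol or less; a lower member is named in electronic energy in 195 pairs; in free energy that member stays lower in 174, gives way in none, and the call is too close in 21; that count includes this pair.

For a pair of the class that was not counted, no correction is applied: the difference in electronic energy is taken over in free energy, and eight times out of ten that misses by 1.0 kcal/mol or less; of the 195 ranked pairs the ranking survives in 174; one reaction energy alone shifts by 17.5 kcal/mol in the median, at least double the 0.5 kcal/mol of a difference; what is measured is the change of the kind of energy, not the error of the harmonic treatment.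

The rule, applied to this pair, misses by 0.2 kcal/mol, within the 1.0 kcal/mol allowed; the phenyl member stays the lower member, in electronic energy and in free energy.

How often such an estimate holds was counted on some computed cases of the class; for further cases it may hold less often.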